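How far along its path does the saddle point of this step lie, and where does that place the step among the others of its class? The path starts at the reactant end, before any bond has started to change, with the left side of `COC(=O)[C:2]1=[CH:3][C@H:5]2[C@H](C)[C@@H](C=O)[C@@H:9]1[O:6][C:4]2=O>>COC(=O)[C:2]1=[CH:9][C@H](C=O)[C@@H](C)[CH:5]=[CH:3]1.O=[C:4]=[O:6]`. As drawn, from left to right, this step is a retro-Diels-Alder loss of carbon dioxide from the bicyclic adduct of a 2-pyrone and an alkene.

The reactant is a bicyclic lactone: a six-membered carbon ring spanned by a bridge of two atoms. Round the carbon ring, C2 is double-bonded to C3, C3 is single-bonded to the bridgehead C5, C5 to a ring carbon bearing a methyl group, that carbon to a neighbour bearing a formyl group, that neighbour to the bridgehead C9, and C9 back to C2. The bridge runs from C5 through the carbonyl carbon C4 and the oxygen O6 to C9.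

The changes can be read from the two sides of the equation. Two bonds break, one carbon-carbon and one carbon-oxygen: C5-C4 breaks, and C9-O6 breaks. The bridge is thereby cut from the ring at both of its ends, so C4, O6 and the carbonyl oxygen on C4 make up carbon dioxide. In that molecule O6-C4 rises to a double bond. In the remaining ring, C5-C3 rises to a double bond, C2-C9 rises to a double bond, and C3-C2 drops to a single bond. The product is a cyclohexadiene in which the two double bonds are joined through C3-C2.

Now the groups at the reacting atoms. C2 bears the methyl ester group on both sides of the equation, and in the product it stands at an inner carbon of the diene. C3, C5 and C9 each carry one hydrogen on both sides. C5 stands next to the carbon with the methyl group, and C9 stands next to the carbon with the formyl group. Those two neighbours keep their groups and their hydrogens as drawn, and in the product they adjoin the outer diene carbons C5 and C9.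

Counted from the minimum at the reactant end of the path, the energies are electronic, at B3LYP-D3(BJ)/def2-SVP in the gas phase; how far a bond has come is measured by the share made of its change in Wiberg bond order from end to end of the path. 32.7 kcal/mol is the barrier, -7.0 kcal/mol the reaction energy. At the saddle point C5-C4 measures 1.81 Å (bond order 0.56) and C9-O6 measures 2.14 Å (bond order 0.29). The 246 steps of its class, computed alike, have a median of 54% for how far the two breaking bonds have come at the saddle point, and eight of ten lie between 53% and 55%; here it is 54% on the mean: this step lies at that median. Of these steps the half with a reaction energy of -9.5 kcal/mol or under has its saddle points at a median of 54%, the other half at 54%: within a point of each other: in this class the two halves do not part; this step is of the less downhill half. Three classes, computed alike and ordered by their median reaction energies, each with that median and, behind it, the median of how far the bonds have come at its saddle points: 108 steps of the kind a 1,5-electrocyclisation of an N-vinyl nitrile imine: -39.9 kcal/mol, 26%; this step's own class, 246 steps: -9.5 kcal/mol, 54%; 49 steps of the kind a 1,5-shift of a silyl group between the two oxygens of a silyl enol ether of a 1,3-dicarbonyl compound: +0.7 kcal/mol, 50%. Of every 100 steps of this step's class 0 have the bond in C5-C4's place further along at the saddle point, 100 the one in C9-O6's place, and in 0 the two are level or no call can be made; in this step C9-O6 is the further along. In this step's class the bonds have come within one point of the class's median in eight of ten or more of the steps: so much to allow for on a next step of the class. At the more reliable ωB97M-V/def2-TZVP the median reaction energy for the 1,5-electrocyclisation of an N-vinyl nitrile imine would be about -51 kcal/mol in place of -39.9 kcal/mol.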